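Student: How does this bridged lactone let go of carbon dioxide, and which of the two bridge bonds gives way first?

Begin with what the drawing shows. The reactant is `COC(=O)[C@:7]12[C@@H]3C[C@@H]3[C@H:6]([CH:1]=[CH:5]1)[O:2][C:3]2=O`. C7 is a carbon without hydrogen: it bears the methyl ester group, it is joined to the lactone carbonyl carbon C3, to the alkene carbon C5 and to one carbon of the fused cyclopropane. C6 sits at the other bridgehead; it carries the ring oxygen O2, the alkene carbon C1 and the other cyclopropane carbon of the ring fusion. O2 and C3 make up the lactone bridge. The products are `COC(=O)[C:7]1=[CH:5][CH:1]=[CH:6][C@H]2C[C@H]21` and `O=[C:3]=[O:2]`. To get there, C7-C3 breaks and C6-O2 breaks. C7-C5 rises to a double bond, C1-C6 rises to a double bond, C3-O2 rises to a double bond, and C5-C1 drops to a single bond. The three-membered ring stands in the product as it stood in the reactant.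

What would one expect from the structures alone? The forecaster reasoned that the carbon-oxygen bond should be the weaker of the two bridge bonds, and it thought that the oxygen end would leave with its electron pair readily. It therefore expected C6-O2 to change before C7-C3. The forecaster thought the ester on C7 could steady negative character there, but it still expected the carbon-oxygen bond to go first. The forecaster argued that a strong driving force would be set against the cost of cutting two sigma bonds, so it expected a transition state in the middle of the path. It also expected a single pass through one transition state, with no intermediate, and it guessed a height for the barrier.

Now walk along the path. Two conventions are needed: barriers are counted from the minimum at the reactant end of the path; unless something else is named they are given in electronic energy, in the gas phase, at B3LYP-D3(BJ)/def2-SVP, and charges are IAO charges and bond orders are Wiberg bond orders in the IAO basis.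

Look at the two bridge bonds on the way up. The calculation finds that 24% into the stretch of the path in which the bonds change, the electronic energy at B3LYP-D3(BJ)/def2-SVP in the gas phase stands at 14.8 kcal/mol above the minimum at the reactant end of the path; C7-C3 is 1.64 Å long (bond order 0.79), C6-O2 is 1.85 Å long (0.61).

Where is the top? For the climb the calculation gives a barrier of 19.8 kcal/mol in electronic energy above the minimum at the reactant end of the path at B3LYP-D3(BJ)/def2-SVP in the gas phase, and beside it stands a barrier of 26.1 kcal/mol in electronic energy above the minimum at the reactant end of the path at ωB97M-V/def2-TZVP//B3LYP-D3(BJ)/def2-SVP in the gas phase. On the height, the blind forecast of 30.0 kcal/mol for the barrier in electronic energy above the minimum at the reactant end of the path at B3LYP-D3(BJ)/def2-SVP in the gas phase came out 10.2 kcal/mol too high. In the calculation the transition state lies at 45% of the stretch of the path in which the bonds change. On its place, the blind forecast that the transition state would be central holds: judged by how far the bond changes have come, the transition state is central.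

How do the two bridge bonds compare at that point? According to the calculation, C6-O2 is further along than C7-C3 at the transition state. On the sequence over the whole path, the blind forecast that C6-O2 would change before C7-C3 along the path holds: along the path C7-C3 lags behind C6-O2.

Past the top, look at what still holds the carbon dioxide unit to the ring. The calculation finds that 77% into the stretch of the path in which the bonds change, the electronic energy at B3LYP-D3(BJ)/def2-SVP in the gas phase stands at 7.0 kcal/mol above the minimum at the reactant end of the path; C7-C3 is 2.17 Å long (bond order 0.19), C6-O2 is 2.28 Å long (0.07).

Is there any resting place between the two ends? On the shape of the path, the blind forecast that the path would run in one stage holds: the path runs in one stage.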